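The bonds to be made and broken stand in the reaction `[CH:1]#[N+:3][NH-:8].c1cncc(C[C:2]#[CH:6])c1>>c1cncc(C[c:2]2[cH:1][n:3][nH:8][cH:6]2)c1`. The step drawn here, read from left to right, is a 1,3-dipolar cycloaddition of a nitrile imine to an alkyne. C1-C2 and N8-C6 are the two bonds that form, and no bond breaks. The nitrile imine is a chain of three heavy atoms, C1, N3 and N8: C1 carries one hydrogen and a triple bond to N3, N3 carries the formal positive charge, and N8 carries one hydrogen and the formal negative charge. The alkyne has its triple bond between C2 and C6. C6 is the terminal carbon, with one hydrogen, and C2 carries a methylene group that links it to a pyridine ring, at the ring carbon meta to the ring nitrogen. The product is a neutral pyrazole, a five-membered ring of C2, C1, N3, N8 and C6, in which C2 lies between C1 and C6. In its Kekulé form, C1-N3 and C2-C6 are double bonds. As its zero a barrier has the separated molecules; nothing was optimised in a solvent model: the gas-phase geometries are kept, and the energy in such a model is computed on them as they are; barriers are told in electronic energy, at B3LYP-D3(BJ)/def2-SVP. In the gas phase this step's barrier is 5.6 kcal/mol; in a conductor-like polarizable continuum model of acetonitrile it is 8.5 kcal/mol, a shift of +2.9 kcal/mol with the change of medium. Among the steps counted for the class, 341 in all, the shift of the barrier has +2.1 kcal/mol as its median and +1.3 kcal/mol to +3.1 kcal/mol as the span of eight in ten; this step, itself counted, lies within that span. If a further step of this class is in question, the estimate of the barrier in the conductor-like model of acetonitrile is the value in the gas phase plus 2.1 kcal/mol, plus or minus 1.0 kcal/mol, the farthest that the span runs from its median; the margin is on the shift alone, not on how true the continuum model is. Taking this step as the case, 5.6 kcal/mol plus 2.1 kcal/mol is 7.7 kcal/mol; the barrier computed in the conductor-like model of acetonitrile is 8.5 kcal/mol, and that leaves 0.8 kcal/mol, inside the margin; had nothing been added, 2.9 kcal/mol would lie between the two.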